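`C/[N:3]=[C:2](\C(F)(F)F)[O:7][c:6]1ccc([N+](=O)[O-])cc1>>C[N:3]([C:2](C(F)(F)F)=[O:7])[c:6]1ccc([N+](=O)[O-])cc1`

`C/[N:3]=[C:2](\C(F)(F)F)[O:7][c:6]1ccc(Cl)cc1>>C[N:3]([C:2](C(F)(F)F)=[O:7])[c:6]1ccc(Cl)cc1`

As drawn, from left to right, either reaction is a Chapman rearrangement.

The one difference between the two structures is a single substituent on the benzene ring: the nitro member carries a nitro group where the chloro member carries a chlorine atom. Each reactant is an aryl imidate. Its central carbon, C2, carries a trifluoromethyl group, a double bond to N3 and a single bond to O7. N3 bears a methyl group, and O7 links C2 to the ring carbon C6. The substituent that differs sits on the ring carbon opposite C6, para to it and three ring bonds away. It stands on none of the reacting atoms C2, N3, O7 and C6, and on no neighbour of any of them.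

The bond changes are the same in both reactions. C6-N3 forms and C6-O7 breaks, which takes the ring from oxygen to nitrogen. C2-N3 drops to a single bond, and O7-C2 rises to a double bond. Each product is a tertiary trifluoroacetamide: C2 is now a carbonyl carbon bearing the trifluoromethyl group, and N3 carries the methyl group, the carbonyl carbon and the ring. The nitro member gives the amide with the nitro group on its ring, and the chloro member gives the amide with the chlorine atom on its ring.

The numbers compared are electronic energies at B3LYP-D3(BJ)/def2-SVP; the zero of both barriers is the reactant at its lowest located minimum; both media are asked on one set of geometries, optimised in the gas phase; no lower barrier is named where the two lie within 1.0 kcal/mol.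

In the gas phase the barrier is 40.5 kcal/mol for the nitro member and 43.9 kcal/mol for the chloro member, a gap of 3.4 kcal/mol with the nitro member as the lower.

In a conductor-like polarizable continuum model of toluene one finds a barrier of 38.4 kcal/mol for the nitro member and of 42.7 kcal/mol for the chloro member: the two lie 4.3 kcal/mol apart, and the nitro member has the lower barrier.

The nitro member's barrier moves by -2.1 kcal/mol from the gas phase to the conductor-like model of toluene, the chloro member's by -1.2 kcal/mol; taken as the chloro member's barrier less the nitro member's, the gap is +3.4 kcal/mol in the gas phase and +4.3 kcal/mol in the conductor-like model of toluene, a move of 0.9 kcal/mol.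

For the 178 pairs counted in this class, which 132 reactions make up, by size, the median move is 1.1 kcal/mol for a barrier and 0.4 kcal/mol for a gap, and eight gaps of ten move by 0.8 kcal/mol or less; of the 99 pairs whose gap is called in the gas phase, the order is kept in the conductor-like model of toluene by 85, turned round by none and too close to call for 14; the count holds this pair too.

As for a further pair of this class, take the gap in the gas phase as the estimate of the gap in the conductor-like model of toluene, usually to within 0.8 kcal/mol; the barriers themselves move at least twice as far: 1.1 kcal/mol in the median against 0.4 kcal/mol; the 0.8 kcal/mol comes from the spread of the gaps' moves and holds nothing of the error of the continuum model.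

Here the gap moves by 0.9 kcal/mol and so lies beyond the 0.8 kcal/mol that eight of ten keep; the pair's order holds: the nitro member has the lower barrier in the gas phase and in the conductor-like model of toluene.

How often such an estimate holds was counted on some computed cases of the class; for further cases it may hold less often.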